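`CC(C)[C:2]([O:1][CH2:3][CH:8]=[CH2:9])=[S:4]>>CC(C)[C:2](=[O:1])[S:4][CH2:9][CH:8]=[CH2:3]`

`O=[N+]([O-])c1ccc([C:2]([O:1][CH2:3][CH:8]=[CH2:9])=[S:4])cc1>>O=[N+]([O-])c1ccc([C:2](=[O:1])[S:4][CH2:9][CH:8]=[CH2:3])cc1`

Taken from left to right as drawn, the one reaction is a [3,3] rearrangement of an O-allylic thiono compound to the S-allylic thiolo compound, drawn as one step and so is the other.

Both reactions share the same working part, and that is the first thing to look at on the drawing. On each left-hand side a central carbon, C2, holds O1 by a single bond and S4 by a double bond. O1 carries a three-carbon allyl chain through C3, and that chain has its double bond between C8 and C9. Each right-hand side carries the same chain on sulfur, attached by its opposite end. Taking stock of the bonds, S4-C9 is a new bond on the right-hand side, and O1-C3 is gone. C2-O1 rises to a double bond and S4-C2 drops to a single bond. In the chain, C8-C9 drops to a single bond and C3-C8 rises to a double bond, so C3 is now the methylene end.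

One group separates the two reactions: the group on C2. The isopropyl member has an isopropyl group there, joined through its central carbon. The 4-nitrophenyl member has a six-membered benzene ring there, joined through one ring carbon. On both sides of each reaction this group stands directly on C2, an atom whose bonds change. The nitro group lies across the ring from that point of attachment.

For both members the reaction energy is taken between the reactant and the product, each at its lowest located minimum, right-hand side less left-hand side; structures are not part of the comparison: reactants and products are those optimised at B3LYP-D3(BJ)/def2-SVP for both levels; what is compared throughout is the electronic reaction energy in the gas phase; two reaction energies within 1.0 kcal/mol of each other are too close to call; otherwise the more negative one is named as the lower.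

For the reaction energy at B3LYP/def2-SVP the calculation returns -13.3 kcal/mol for the isopropyl member and -10.6 kcal/mol for the 4-nitrophenyl member; the two differ by 2.7 kcal/mol, with the isopropyl member the lower.

At B3LYP-D3(BJ)/def2-SVP, -12.3 kcal/mol is computed as the reaction energy of the isopropyl member, -10.5 kcal/mol as that of the 4-nitrophenyl member: the isopropyl member is lower in reaction energy by 1.8 kcal/mol.

On paper, the 4-nitrophenyl member's reaction forwards and the isopropyl member's backwards add up to an exchange, whose energy is the 4-nitrophenyl member's reaction energy less the isopropyl member's.

The isopropyl member's reaction energy shifts by +1.0 kcal/mol between B3LYP/def2-SVP and B3LYP-D3(BJ)/def2-SVP; the 4-nitrophenyl member's shifts by +0.1 kcal/mol; the difference was +2.7 kcal/mol and becomes +1.8 kcal/mol: a change of 0.9 kcal/mol.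

The count for this class covers 143 pairs built from 121 reactions: the median sizes are 1.0 kcal/mol for the shift of a reaction energy and 1.1 kcal/mol for the change of a difference; in eight pairs out of ten the change stays at 2.0 kcal/mol or less; a lower member is named at B3LYP/def2-SVP in 73 pairs; at B3LYP-D3(BJ)/def2-SVP that member stays lower in 40, gives way in 3, and the call is too close in 30; this pair was itself counted.

Given a further pair from this class, the difference at B3LYP/def2-SVP serves as the estimate at B3LYP-D3(BJ)/def2-SVP, to within 2.0 kcal/mol eight times out of ten; of the 73 ranked pairs the ranking survives in 40; here the difference is no steadier than a single reaction energy, whose median shift is 1.0 kcal/mol against 1.1 kcal/mol; the accuracy of either level is not what these counts test.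

Carried over unchanged, this pair's difference would be off by 0.9 kcal/mol, within the 2.0 kcal/mol allowed; and the isopropyl member keeps the lower reaction energy from B3LYP/def2-SVP to B3LYP-D3(BJ)/def2-SVP.

How often such an estimate holds was counted on some computed cases of the class; for further cases it may hold less often.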